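A: Here is the step: `[Au+:4]<-1(<-[C:1](#[C:3]1C)c1c([NH2:5])cc(c(c1)C=C)C(N[C@H](C)c1cccc2c1cccc2)=O)<-[P:2](C)(C)C>>[Au:4](<-[P:2](C)(C)C)[C:1]1c2c([NH2+:5][C:3]=1C)cc(c(C=C)c2)C(N[C@H](C)c1cccc2ccccc21)=O`. Let us begin at the naphthalene end. A naphthyl ring carries a chiral carbon with a methyl group and a hydrogen, and that carbon sits on an amide nitrogen.

B: The amide carbonyl carbon then joins a benzene ring. That ring also carries a vinyl group on the neighbouring carbon, an amino group with nitrogen N5, and the alkyne. C1 sits on the ring carbon next to the one holding N5, and C3 at the far end of the alkyne carries a methyl group.

A: OrbMol v2 (a neural network potential) supplied structures and energies. The walk ends at the metal, with Au4 on C1 and C3 of the alkyne and phosphorus P2 on Au4.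

B: In the starting complex Au4 carries trimethylphosphine. An arrow in the drawing shows a ligand atom that lends electrons to the metal, and arrows from neighbouring carbons stand together for one side-on hold. The complex bears one positive charge, and no counterion was included.

A: What happens to these atoms?

B: What happens here is the attack of an ortho heteroatom on an aryl alkyne bound to gold. As the drawing has it, C3-N5 forms, and Au4-C3 breaks. The end drawing has a new ring through N5, C3 and C1, fused to the benzene ring, with Au4 on C1 and the methyl group on C3.

A: The drawing leaves the path open. How does the gold sit on the alkyne along the way?

B: In the reactant form Au4-C3 is 2.28 Å, at the saddle point 2.72 Å, in the product form 3.06 Å. Au4-C1 reads 2.11 Å in the transition structure, against 2.31 Å in the reactant form and 2.07 Å in the product form.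

A: How does it swing around C1?

B: The angle Au4-C1-C3 goes from 73° through 105° at the transition state to 127°.

A: How does P2 stand against C1 across the gold?

B: The angle P2-Au4-C1 is 176° in the transition structure and 180° in the product form.

A: What becomes of the alkyne bond?

B: C1-C3 runs from 1.23 Å in the reactant form to 1.26 Å in the transition state and to 1.33 Å in the product form.

A: How far does N5 travel to reach C3?

B: C3-N5 passes from 2.35 Å in the transition structure to 1.52 Å in the product form.

A: And what does the step cost?

B: OrbMol v2 aims to copy ωB97M-V/def2-TZVPD; a small network taught at this level on like steps corrected its electronic energies. Zero-point energy is left out of the electronic energies. Counting starts at the first minimum, in gas-phase electronic energy, save where noted. This step carries a 14.4 kcal/mol barrier in electronic energy. The barrier is that of a single initial conformer. The same step shows an activation barrier of 14.4 kcal/mol in free energy (298 K, one atmosphere, low modes after Grimme). Thermal terms were taken from the potential without the correction.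

A: Where does it end?

B: The end lies 8.2 kcal/mol below the start in electronic energy. In free energy at 298 K the end lies at -4.2 kcal/mol against the start. The product form holds a return barrier of 22.6 kcal/mol in electronic energy.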